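`C/[N:7]=[CH:3]/[CH:5]=[CH:2]\[O:8][C:1](=O)C1CCC1>>C[N:7](/[CH:3]=[CH:5]\[CH:2]=[O:8])[C:1](=O)C1CCC1`

`C[Si](C)(C)C[C:1](=O)[O:8]/[CH:2]=[CH:5]\[CH:3]=[N:7]\C>>C[Si](C)(C)C[C:1](=O)[N:7](C)/[CH:3]=[CH:5]\[CH:2]=[O:8]`

The two reactions drawn here belong to one class: read from left to right, each is a 1,5-shift of an acyl group from oxygen to nitrogen.

Same in both, the cyclobutyl member and the (trimethylsilyl)methyl member: an imine with a methyl group on N7, its C3 joined through C5 to C2, and C2 carrying O8 of an enol ester whose acyl carbon is C1. In each reaction the N7-C1 bond forms and the O8-C1 bond breaks, so the acyl carbon C1 ends up on N7. Along the chain, N7-C3 drops to a single bond, C3-C5 rises to a double bond, C5-C2 drops to a single bond and C2-O8 rises to a double bond. One group differs, and it stands directly on C1, an atom of both the bond that forms and the bond that breaks. In the cyclobutyl member this group is a saturated ring of four carbons, attached through one of them. In the (trimethylsilyl)methyl member it is a methylene carbon bearing a silicon atom with three methyl groups. No bond of either group forms or breaks. Each product is a tertiary amide: N7 carries the methyl group, the acyl carbon C1 and C3, and the chain through C5 ends at C2 in an aldehyde with O8 as its oxygen.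

The barriers are given at B3LYP-D3(BJ)/def2-SVP, in the gas phase, all of them; a barrier means, for both members, the height above the reactant at its lowest located minimum; gaps of 1.0 kcal/mol or less are left uncalled; both kinds of energy rest on the geometries computed at B3LYP-D3(BJ)/def2-SVP, and the harmonic frequencies are computed there too; to get the zero-point-corrected energy, the harmonic vibrations' zero-point energy is added to the electronic energy.

The cyclobutyl member comes to a barrier of 11.3 kcal/mol in electronic energy, the (trimethylsilyl)methyl member to one of 13.7 kcal/mol; between the two lies a gap of 2.4 kcal/mol, the cyclobutyl member being the lower.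

In the zero-point-corrected energy one finds a barrier of 11.2 kcal/mol for the cyclobutyl member and of 13.4 kcal/mol for the (trimethylsilyl)methyl member, a gap of 2.2 kcal/mol with the cyclobutyl member as the lower.

The change from electronic energy to the zero-point-corrected energy moves the cyclobutyl member's barrier by -0.1 kcal/mol and the (trimethylsilyl)methyl member's by -0.3 kcal/mol; taken as the (trimethylsilyl)methyl member's barrier less the cyclobutyl member's, the gap is +2.4 kcal/mol in electronic energy and +2.2 kcal/mol in the zero-point-corrected energy, a move of 0.2 kcal/mol.

With 171 pairs of 150 reactions of this class counted, a single barrier moves by a median of 0.2 kcal/mol, the gap of a pair by a median of 0.1 kcal/mol, signs left aside; eight of ten gaps stay within 0.3 kcal/mol; 104 of the pairs have a gap that is called in electronic energy: in the zero-point-corrected energy the order is kept in 100 of these, turned round in none and too close to call in 4; the count takes in this pair too.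

With a further pair of the class in view, the gap in electronic energy carries over to the zero-point-corrected energy as it is, within 0.3 kcal/mol in eight cases of ten; a single barrier is another matter: its median move, 0.2 kcal/mol, is at least twice the gap's, 0.1 kcal/mol; the 0.3 kcal/mol comes from the spread of the gaps' moves and says nothing of the error of the harmonic treatment.

Worked on this pair: a move of 0.2 kcal/mol, within the allowance of 0.3 kcal/mol; and the order stands: the lower barrier is the cyclobutyl member's in electronic energy and in the zero-point-corrected energy.

How often such an estimate holds was counted on some computed cases of the class; for further cases it may hold less often.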